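`COC(=O)[C:7]1=[C:4](c2ccc(C#N)cc2)[O:5][C:1](=[O:9])[C:2]1=[O:3]`

On the board we have two bonds to break, O5-C1 and C1-C2, in the step `COC(=O)[C:7]1=[C:4](c2ccc(C#N)cc2)[O:5][C:1](=[O:9])[C:2]1=[O:3]>>COC(=O)[C:7]([C:4](c1ccc(C#N)cc1)=[O:5])=[C:2]=[O:3].[C-:1]#[O+:9]`. Let us read the drawing slowly. The five-membered ring runs through C7, C4, O5, C1 and C2. C1 carries O9, C2 carries O3, the aryl ring with its cyano group stands on C4, and the ester group stands on C7. With O5-C1 and C1-C2 broken, C1 leaves with O9 as carbon monoxide, and C1-O9 rises to a triple bond. What stays behind is an open chain: O5-C4 rises to a double bond, C7-C4 drops to a single bond, and C2-C7 rises to a double bond, which gives us the ketene end at C2 and the ketone carbon at C4. As drawn, from left to right, this step is a loss of carbon monoxide from a furan-2,3-dione to an alpha-oxoketene.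

We want the geometries settled before we talk about any energy. The saddle point and the minima on both sides are optimised at B3LYP-D3(BJ)/def2-SVP, and each other level is a single point on those geometries. Three questions now stand on the board. How high is the barrier at the geometry's own level? What do the other two levels give for this saddle point? And what becomes of the reaction energy from level to level? Energies are given in electronic energy at B3LYP-D3(BJ)/def2-SVP in the gas phase, unless something else is named, and a barrier is counted from the reactant at its lowest located minimum.

For this saddle point the calculation finds a barrier in electronic energy above the reactant at its lowest located minimum at B3LYP-D3(BJ)/def2-SVP in the gas phase that comes to 29.9 kcal/mol. Now we take the two other levels in turn. The first of them brings us a barrier in electronic energy above the reactant at its lowest located minimum at M06-2X/6-311+G(d,p)//B3LYP-D3(BJ)/def2-SVP in the gas phase that comes to 26.7 kcal/mol. The second leaves us with a barrier in electronic energy above the reactant at its lowest located minimum at ωB97X-D/6-311+G(d,p)//B3LYP-D3(BJ)/def2-SVP in the gas phase that comes to 28.7 kcal/mol.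

Now we turn to the other end of the path, with carbon monoxide and the ketene apart, and write the three values one beneath the other. The top line of our column holds a reaction energy in electronic energy between the separate, relaxed molecules of the two sides at B3LYP-D3(BJ)/def2-SVP in the gas phase that comes to 20.5 kcal/mol. Beneath it we note a reaction energy in electronic energy between the separate, relaxed molecules of the two sides at M06-2X/6-311+G(d,p)//B3LYP-D3(BJ)/def2-SVP in the gas phase that comes to 9.9 kcal/mol. The bottom line carries a reaction energy in electronic energy between the separate, relaxed molecules of the two sides at ωB97X-D/6-311+G(d,p)//B3LYP-D3(BJ)/def2-SVP in the gas phase that comes to 12.7 kcal/mol.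

Finally, we go back to the barriers and take the two single-point levels in the same order. Set against B3LYP-D3(BJ)/def2-SVP, M06-2X/6-311+G(d,p)//B3LYP-D3(BJ)/def2-SVP lowers the barrier, counted from the reactant at its lowest located minimum, by 3.2 kcal/mol, both in electronic energy in the gas phase. And for the remaining level, set against B3LYP-D3(BJ)/def2-SVP, ωB97X-D/6-311+G(d,p)//B3LYP-D3(BJ)/def2-SVP lowers the barrier, counted from the reactant at its lowest located minimum, by 1.2 kcal/mol, both in electronic energy in the gas phase.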